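`[CoH:5]<-1(<-[P:1](C)(C)C)(<-[CH:4](=[CH2:2]1)Cn1cc(c2cc(ccc21)OC)-c1c(cccn1)C#N)(<-[C-]#[O+])<-[C-]#[O+]`

The methoxyindole and its cyanopyridine stay the same on both sides of this step, and the methylene on the indole nitrogen still ties them to the reacting end of the molecule. All the action sits at the cobalt, where the terminal alkene is held side-on and H5 is bonded to the metal. Here is the step: `[CoH:5]<-1(<-[P:1](C)(C)C)(<-[CH:4](=[CH2:2]1)Cn1cc(c2cc(ccc21)OC)-c1c(cccn1)C#N)(<-[C-]#[O+])<-[C-]#[O+]>>[Co:5](<-[P:1](C)(C)C)([CH2:2][CH2:4]Cn1cc(-c2ncccc2C#N)c2c1ccc(OC)c2)(<-[C-]#[O+])<-[C-]#[O+]`

The step is a hydride shift from cobalt to the inner carbon of a bound alkene. In the starting complex Co5 holds trimethylphosphine and two carbon monoxide ligands. Both geometries and energies were obtained with OrbMol v2 (a neural network potential); OrbMol v2 imitates ωB97M-V/def2-TZVPD, and a small network trained at this level on like steps corrected geometries and energies alike. C4-H5 forms, and Co5-H5 and Co5-C4 pass into an agostic contact. Though it is not drawn, at the end H5 and C4 are still held by Co5, an agostic contact.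

The forecaster had the drawing, the kind of step, the method and a note on the starting form, and no number. The forecaster read the start as a saturated cobalt centre with P1 and H5 on one axis and the alkene lying beside the carbonyls, and it reasoned that the alkene had to turn about its metal axis before H5 could reach C4. It judged that this turning cost back-donation from a metal already drained by the carbonyls, only partly repaid by the phosphine, and it folded that cost into the barrier. It reasoned that H5, sitting opposite a good donor, was held somewhat weakly and moved the more readily, with C2 staying on the metal while C4 took H5. It expected the nitrogen-bearing methylene to withdraw electrons mildly and add some bulk, and it set the indole and pyridine aside as too far away to matter. For the end, it saw an unsaturated metal, but it reasoned that the new C4-H5 bond could stay as an agostic contact and that a strong metal-carbon bond replaced the weaker hold on the alkene, which led it to a mildly uphill step. It therefore expected a product-like saddle point with H5 bridging and Co5-H5 stretched only a little.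

Counting starts at the first minimum, in gas-phase electronic energy. The step takes a climb of 6.1 kcal/mol to the saddle point. The barrier comes from a single starting conformer. The end lies 2.6 kcal/mol below the start. Keep a few limits in mind when you read those energies. The electronic energies hold no zero-point energy, and a hydrogen moves in this step. The complex was treated as a singlet throughout. One arrangement of the ligands was computed. No other reactive group of the molecule was examined.

Now follow the hydrogen. The alkene starts turned across the bond from Co5 to H5 and has not fully lined up at the transition state. C4-H5 moves from 1.60 Å at the top of the barrier to 1.16 Å in the final form. Co5-H5 is 1.49 Å at the top of the barrier, against 1.46 Å in the starting form and 1.78 Å in the final form. The angle C2-Co5-H5 measures 85° at the top of the barrier, and at the top of the barrier the angle Co5-H5-C4 comes to 86°. The metal contacts and the carbon pair come next. Co5-C4 is 2.10 Å in the starting form, 2.10 Å at the top of the barrier and 2.23 Å in the final form. Co5-C2 is 2.04 Å at the top of the barrier and 1.96 Å in the final form. C4-C2 moves from 1.39 Å through 1.41 Å at the top of the barrier to 1.50 Å. The phosphine takes part as well. At the start P1 stands opposite H5 on Co5, and at the end it stands beside H5, and in the starting form Co5-P1 is 2.26 Å, at the top of the barrier 2.21 Å, in the final form 2.21 Å.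

How did the forecast fare on the energies? The guess for the barrier, 13.0 kcal/mol, lay 6.9 kcal/mol too high, and on end minus start the forecaster offered 4.0 kcal/mol, which is 6.6 kcal/mol too high. And how did it fare on the moving hydrogen? For C4-H5 in the transition state the guess, 1.60 Å, equals what was computed, and on Co5-H5 at the saddle point the forecaster offered 1.51 Å, which is 0.02 Å too long. The calculation did not choose which carbon ends on cobalt; the drawing set it.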